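`CCC(=O)/[CH:9]=[CH:2]/C.C[C:6](=[O:10])[O:3][OH:1]`

Notes to self, one step, two partners. Reading the drawing: C9 is one end of the alkene and carries the ketone carbonyl, whose other side is an ethyl group. C2 is the other alkene carbon and carries a methyl group. In the second partner, O1 bears H1 and is joined to O3; O3 sits on C6, which also bears a methyl group and a double bond to O10. The step as drawn: `CCC(=O)/[CH:9]=[CH:2]/C.C[C:6](=[O:10])[O:3][OH:1]>>CCC(=O)[C@@H:9]1[C@@H:2](C)[O:1]1.C[C:6]([OH:10])=[O:3]`. The step drawn here, read from left to right, is an epoxidation of an alkene by a peracid (the Prilezhaev reaction).

Comparing the two sides: C2-O1 and C9-O1 form, H1-O10 forms, O1-H1 breaks and O1-O3 breaks. O1 ends up on the two alkene carbons, and H1 ends up on O10. As drawn, C2-C9 drops to a single bond, O3-C6 rises to a double bond and C6-O10 drops to a single bond.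

Now what one would expect from the structures alone. The forecaster reasoned that the ketone on C9 would deactivate the alkene toward the peracid, so the barrier should exceed that of a simple internal alkene. The forecaster expected O1-O3 to change before O1-H1. It reasoned that peroxide cleavage would be the key event and that the hydrogen relay from O1 to O10 would lag slightly. It judged that both new carbon-oxygen bonds would still be long at the transition state. It concluded that the deactivated alkene would shift the transition state toward product and leave it central. The forecaster pictured hydrogen transfer and peroxide cleavage as one continuous sweep, so the path should run in one stage.

Conventions for these notes: unless the sentence names something else, read every energy as electronic energy at B3LYP-D3(BJ)/def2-SVP in the gas phase and every barrier as measured from the complex of the two partners. Also, the bond orders are of Wiberg's kind, in the IAO basis.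

Around O1, at 3% of the stretch of the path in which the bonds change, the electronic energy at B3LYP-D3(BJ)/def2-SVP in the gas phase is 8.6 kcal/mol above the complex of the two partners, with C2-O1 at 2.31 Å (bond order 0.07), C9-O1 at 2.48 Å (0.05), H1-O10 at 1.70 Å (0.11), O1-H1 at 1.00 Å (0.74), O1-O3 at 1.49 Å (0.90).

Where does the transition state lie? The transition state lies at 41% of the stretch of the path in which the bonds change. The blind forecast that the transition state would be central does not hold: judged by how far the bond changes have come at the transition state, 30% on average (under 40% early, over 60% late), the transition state is early; the per cent of the stretch says where it lies on the way, which is another measure.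

How high is that saddle point? The calculation has a 29.3 kcal/mol barrier at ωB97M-V/def2-TZVP//B3LYP-D3(BJ)/def2-SVP in the gas phase, in electronic energy, above the complex of the two partners. Its companion figure is a 19.3 kcal/mol barrier at B3LYP-D3(BJ)/def2-SVP in the gas phase, in electronic energy, above the complex of the two partners. The blind forecast of 18.0 kcal/mol for the barrier in electronic energy above the complex of the two partners at B3LYP-D3(BJ)/def2-SVP in the gas phase came out 1.3 kcal/mol too low, which counts as a hit.

Do the bonds change together or one after the other? The blind forecast that O1-O3 would change before O1-H1 along the path holds: along the path O1-H1 lags behind O1-O3. Along the path O1-O3 changes before H1-O10, and along the path H1-O10 and O1-H1 change together. The blind forecast that the path would run in one stage holds: along the path the bonds change in one stage.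

Turning back to O1 and H1, at 98% of the stretch of the path in which the bonds change, the electronic energy at B3LYP-D3(BJ)/def2-SVP in the gas phase is 26.1 kcal/mol below the complex of the two partners, with C2-O1 at 1.47 Å (bond order 0.90), C9-O1 at 1.68 Å (0.79), H1-O10 at 1.00 Å (0.71), O1-H1 at 1.60 Å (0.15), O1-O3 at 2.29 Å (0.03). The path goes on beyond the point at 98% of that stretch: the energy there is still 26.5 kcal/mol above the minimum at the product end of the path. The calculation gives a reaction energy of -52.6 kcal/mol at B3LYP-D3(BJ)/def2-SVP in the gas phase, in electronic energy, between the minima at the two ends of the path.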